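Start with the groups around the reacting atoms in `Cc1ccc([C:9](=[O:5])[CH:4]=[C:6]=[O:2])cc1.CO[C:3]#[CH:1]>>CO[c:3]1[o:5][c:9](-c2ccc(C)cc2)[cH:4][c:6](=[O:2])[cH:1]1`. On the left stands a ketene: C6 carries O2 by a double bond and C4 by another, and C4 bears one hydrogen. The next atom along the chain is C9, a ketone carbon with O5 double-bonded to it and a para-methylphenyl ring on its other side. So the chain O5, C9, C4, C6 is four atoms long, with an oxygen at one end and the ketene carbon at the other.

What about the second partner? It is a terminal alkyne: C3 carries a methoxy group through its oxygen, and C1 carries the terminal hydrogen. You have a chain of four atoms on one side and a pair of atoms on the other. What do they make? A six-membered ring, and the product as drawn has one, with O5, C9, C4, C6, C1 and C3 in that order around it.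

Which end of the alkyne goes to which end of the chain? Read it off the product: O5 is bonded to C3, the carbon with the methoxy group, and C6 is bonded to C1, the carbon with the hydrogen. Where do the groups end up? The para-methylphenyl ring stays on C9 and the methoxy group stays on C3, so both of these carbons flank O5. C6, which bears O2, lies opposite O5 in the ring.

No structure was relaxed in a solvent: each number there rests on single points at the gas-phase geometries and is set against the gas phase; energies are electronic, at B3LYP-D3(BJ)/def2-SVP, the barrier counted from the complex of the two partners; 0.5 kcal/mol or less counts as about the same. The saddle point here joins the complex of `Cc1ccc([C:9](=[O:5])[CH:4]=[C:6]=[O:2])cc1` and `[CH:1]#[C:3]OC` to `CO[c:3]1[cH:1][c:6](=[O:2])[cH:4][c:9](-c2ccc(C)cc2)[o:5]1`. The calculation finds a barrier of 9.8 kcal/mol in the gas phase for this saddle point. In the conductor-like model acetonitrile raises the barrier by 1.0 kcal/mol and toluene raises it by 0.5 kcal/mol: the second counts as about the same as in the gas phase. In SMD acetonitrile raises the barrier by 1.0 kcal/mol and toluene raises it by 0.2 kcal/mol: the second counts as about the same as in the gas phase. The conductor-like model and SMD lie within 0.5 kcal/mol of each other in the barrier, for each solvent. Charges are IAO charges. The labelled atoms are C1 and C3 of the alkyne and C4, C6, C9, O2 and O5 of the ketene partner; at them O5-C3 and C6-C1 form, C9-C4 rises to a double bond, O5-C9 and C4-C6 drop to single bonds, C3-C1 drops from a triple to a double bond, and C6-O2 is drawn as a double bond on both sides. At the transition state the labelled atoms bear about as much charge, signs aside, as at the reactant end of the path. Take 100 steps computed alike whose labelled atoms bear about as much charge, signs aside, at the transition state: acetonitrile in the conductor-like model lowers the barrier in 46 of them, leaves it about the same in 36 and raises it in 18; this step is among the 18 with the higher barrier; in SMD acetonitrile raises this step's barrier.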